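Begin with the groups on the reacting atoms in `C[S@:4](=O)C1CC1.Clc1ccc([C:2](=[O:6])[O:1][OH:9])cc1>>C[S@:4](=O)(C1CC1)=[O:9].Clc1ccc([C:2]([OH:6])=[O:1])cc1`. What does the sulfur carry? S4 bears a methyl group, a three-membered carbon ring and one oxygen. What about the peracid? There, O9 is bonded to H9 and to O1, and O1 is bonded to C2. This carbon bears the double-bonded O6 and a benzene ring with a chlorine para to C2.

The step drawn here, read from left to right, is an oxidation of a sulfoxide to a sulfone by a peracid. The barrier is computed for the neutral sulfoxide and the neutral peracid in the gas phase, so it gives no rate, and this step alone does not show how a sulfoxide compares with its sulfide.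

Now you can follow each atom through the drawing. Which atom reaches the sulfur? It is O9: the bond S4-O9 forms and the bond O9-O1 breaks. And where does H9 end up? You find it on the other oxygen of the peracid group: the bond O9-H9 breaks and the bond H9-O6 forms. Two bonds form and two break, all in the one step as drawn. At C2, the bond C2-O6 drops to a single bond and the bond O1-C2 rises to a double bond.

What is new in the products? In `C[S:4](=O)(=[O:9])C1CC1`, S4 now bears O9 as its second oxygen. In `[O:1]=[C:2]([OH:6])c1ccc(Cl)cc1`, C2 heads a carboxylic acid group, with O1 as its carbonyl oxygen and O6 as its hydroxyl oxygen.

On geometries from B3LYP-D3(BJ)/def2-SVP throughout: electronic energies in the gas phase, with barriers from the separated molecules. The barrier of this step: 9.5 kcal/mol at B3LYP/def2-SVP; 4.9 kcal/mol at B3LYP-D3(BJ)/def2-SVP; the move, -4.6 kcal/mol. Eight of ten of the 44 steps of its class computed alike show a move between -5.2 kcal/mol and -3.3 kcal/mol, with a median of -4.5 kcal/mol: this step lies inside that span. For a next step of this class computed alike: add the class's median to the barrier at B3LYP/def2-SVP and allow for 1.2 kcal/mol: in eight of ten or more of these steps the sum lay that near the barrier at B3LYP-D3(BJ)/def2-SVP. If nothing is added, this step's barrier at B3LYP/def2-SVP is 4.6 kcal/mol off the one at B3LYP-D3(BJ)/def2-SVP; with the median added the sum reads 5.0 kcal/mol and misses by 0.1 kcal/mol: within the allowance. This step is itself among the 44 steps counted.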